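The forecaster thought of the two ends of the nitrogen chain before anything else. Here they are, in the reaction as drawn: `C/[N:1]=[N+:8](\C)[N-:2]C(=O)C(F)(F)F.C[CH:6]=[CH2:7]>>C[N:1]1[N:8](C)[N:2](C(=O)C(F)(F)F)[C@@H:6](C)[CH2:7]1`. As drawn, from left to right, this step is a 1,3-dipolar cycloaddition of an azimine to an alkene. Partner A is `C/[N:1]=[N+:8](\C)[N-:2]C(=O)C(F)(F)F`, which bears N1, N2 and N8, and partner B is `[CH2:7]=[CH:6]C`, which bears C6 and C7.

Read the drawing with me. N1 carries a methyl group, and N2 carries the trifluoroacetyl group. N8, the middle nitrogen, carries a methyl group and the formal positive charge, while N2 has the formal negative charge. On the alkene, C7 is the methylene end and C6 carries the methyl group. Two bonds form, N1-C7 and N2-C6, and a ring of five atoms closes, made of three nitrogens and two carbons.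

What did the forecaster make of those two ends? To the forecaster, N1 was the electron-rich, more nucleophilic end. The forecaster reasoned that the trifluoroacetyl group pulled the lone pair of N2 into the carbonyl. It reasoned that N2 was also the more encumbered end. Now notice who meets whom: N2 pairs with C6, the carbon with the methyl group. The forecaster judged that these were the two more encumbered centres. The forecaster expected N2-C6 to stay stretched at the transition state, and it expected N1-C7 to be noticeably shorter.

How high should the climb be? The forecaster reasoned that the alkene was unactivated and that the two molecules lost translational and rotational freedom on joining. The free-energy barrier should therefore stand well above the enthalpic cost, and it should stop short of prohibitive. And where on the path should the transition state sit? The forecaster concluded that it should be central, with both new bonds clearly incomplete.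

Now open the calculation. Unless something else is named, an energy here is a free energy (low modes after Grimme, 1 atm) at ωB97M-V/def2-TZVP on geometries from B3LYP-D3(BJ)/def2-SVP in the gas phase, and a barrier is counted from the separated molecules. So how high is the climb? You are looking at a barrier of 27.2 kcal/mol in free energy (low modes after Grimme, 1 atm) above the separated molecules at ωB97M-V/def2-TZVP//B3LYP-D3(BJ)/def2-SVP in the gas phase. The blind forecast of 27.0 kcal/mol for the barrier in free energy (low modes after Grimme, 1 atm) above the separated molecules at ωB97M-V/def2-TZVP//B3LYP-D3(BJ)/def2-SVP in the gas phase was 0.2 kcal/mol too low, which counts as a hit. Beyond the saddle point, the ring comes out with a reaction energy of -31.1 kcal/mol in free energy (low modes after Grimme, 1 atm) between the separate, relaxed molecules of the two sides at ωB97M-V/def2-TZVP//B3LYP-D3(BJ)/def2-SVP in the gas phase. How many stages lie between the two ends? The path has a single stage.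

Next, which orbitals face each other across the gap between the molecules? The gap from the HOMO of partner A to the LUMO of partner B at B3LYP-D3(BJ)/def2-SVP, 7.4 eV, is larger than the gap from the HOMO of partner B to the LUMO of partner A at B3LYP-D3(BJ)/def2-SVP, 4.7 eV. And how much charge crosses between them? The bond orders are of Wiberg's kind, in the IAO basis and the charges are IAO charges, at B3LYP-D3(BJ)/def2-SVP. On that count, partner A has taken up 0.09 e of charge at the transition state, and partner B has given up 0.09 e of charge at the transition state.

Let us measure the new bonds. The optimised structure has N1-C7 measuring 2.11 Å at the transition state. The forecast of 2.05 Å for N1-C7 was 0.06 Å too short, which counts as a hit. The other new bond appears with N2-C6 measuring 2.18 Å. The forecast of 2.35 Å for N2-C6 was 0.17 Å too long. In the finished ring, the computed structure has N1-C7 measuring 1.46 Å at the product end of the path and N2-C6 measuring 1.49 Å.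

How far have the bonds come at the saddle point? The two new bonds show an N1-C7 bond order of 0.40 at the transition state and an N2-C6 bond order of 0.32. Within the nitrogen chain you find an N1-N8 bond order of 1.32 and an N8-N2 bond order of 1.19. The alkene carbons are joined with a C7-C6 bond order of 1.50. Put on a scale from reactant to product, N1-C7 stands at 40% of its change in bond order, and N2-C6 stands at 35% of its change in bond order. The two forming bonds have made 37% of their change in bond order on average. The blind forecast that the transition state would be central does not hold: this is an early transition state.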